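Student: If a paper quotes a barrier for this fragmentation, how far does that number depend on the level it was obtained at?

Let us begin with the molecule, `C[CH2:9][C@@:6](C)(N)[CH2:4][CH:2]=O`. C6 is a quaternary carbon. It carries a methyl group, an amino group, the ethyl group that begins at C9, and the methylene C4. C4 in turn is bonded to C2, the carbon of the aldehyde group. The products are `C[C:6](N)=[CH2:4]` and `C[CH2:9][CH:2]=O`. Reading one side against the other tells which bonds must change. C6-C9 breaks, and the ethyl group leaves the quaternary carbon. C4-C2 breaks, and the aldehyde carbon is cut off from its methylene neighbour. C9-C2 forms, which joins the ethyl group to the aldehyde carbon. C6-C4 rises to a double bond, with the amino group and the methyl group still on C6. At the saddle point the reacting atoms C9, C6, C4 and C2 form a ring of four atoms.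

Now the energies need a convention. For everything below, the level is B3LYP-D3(BJ)/def2-SVP in the gas phase and the energies are given in electronic energy, unless something else is named; a barrier is counted from the minimum at the reactant end of the path. The saddle point and the minima on both sides of it were optimised at that level, and each further level is a single point on those same structures.

That leaves several things open. What does the dispersion term do to the barrier? What does each of the two further levels do to it? And how high is the barrier in each case?

Take the dispersion term to start with: at B3LYP-D3(BJ)/def2-SVP, in electronic energy, the D3(BJ) dispersion term moves the barrier, counted from the minimum at the reactant end of the path, by 0.7 kcal/mol, which counts as about the same.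

Now to the two further levels. For this saddle point, going from B3LYP-D3(BJ)/def2-SVP to M06-2X/def2-TZVP//B3LYP-D3(BJ)/def2-SVP, in electronic energy in the gas phase, raises the barrier, counted from the minimum at the reactant end of the path, by 6.4 kcal/mol. Likewise, going from B3LYP-D3(BJ)/def2-SVP to ωB97M-V/def2-TZVP//B3LYP-D3(BJ)/def2-SVP, in electronic energy in the gas phase, raises the barrier, counted from the minimum at the reactant end of the path, by 6.8 kcal/mol.

With the shifts in hand, here are the barriers themselves. The geometry's own level yields a 63.3 kcal/mol barrier in electronic energy above the minimum at the reactant end of the path at B3LYP-D3(BJ)/def2-SVP in the gas phase. With the dispersion term left out, the same structures have a 64.0 kcal/mol barrier in electronic energy above the minimum at the reactant end of the path at B3LYP/def2-SVP//B3LYP-D3(BJ)/def2-SVP in the gas phase. The third value for this step is a 69.7 kcal/mol barrier in electronic energy above the minimum at the reactant end of the path at M06-2X/def2-TZVP//B3LYP-D3(BJ)/def2-SVP in the gas phase. The fourth is a 70.1 kcal/mol barrier in electronic energy above the minimum at the reactant end of the path at ωB97M-V/def2-TZVP//B3LYP-D3(BJ)/def2-SVP in the gas phase.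

You may also ask how the two fragments stand in energy against the starting aldehyde, so take the levels again in the same sequence. The calculation finds a reaction energy in electronic energy between the minima at the two ends of the path at B3LYP-D3(BJ)/def2-SVP in the gas phase that comes to 13.3 kcal/mol. Then comes a reaction energy in electronic energy between the minima at the two ends of the path at B3LYP/def2-SVP//B3LYP-D3(BJ)/def2-SVP in the gas phase that comes to 11.1 kcal/mol. After that there is a reaction energy in electronic energy between the minima at the two ends of the path at M06-2X/def2-TZVP//B3LYP-D3(BJ)/def2-SVP in the gas phase that comes to 14.6 kcal/mol. The series closes with a reaction energy in electronic energy between the minima at the two ends of the path at ωB97M-V/def2-TZVP//B3LYP-D3(BJ)/def2-SVP in the gas phase that comes to 15.3 kcal/mol.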